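`C[c:7]1[n:6][n:9](-c2cccc(Br)c2)[c:5](=O)[o:1]1`

Let us start with what sits where on the board. C7 carries a methyl group, N9 carries a bromophenyl group, and C5 carries the carbonyl oxygen. The ring itself has five members. Going round it, O1 links C5 to C7, and N6 links C7 to N9.

We draw the step as `C[c:7]1[n:6][n:9](-c2cccc(Br)c2)[c:5](=O)[o:1]1>>C[C:7]#[N+:6][N-:9]c1cccc(Br)c1.O=[C:5]=[O:1]`.

The step drawn here, read from left to right, is a loss of carbon dioxide from a 1,3,4-oxadiazol-2(3H)-one to a nitrile imine.

On this drawing C7-O1 and N9-C5 break. On the right, C5 and O1 stand in carbon dioxide, and C7, N6 and N9 stand in the nitrile imine.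

What should such a step cost? The forecaster reasoned that opening the ring should cost two sigma bonds and the stabilisation shared by N9, C5 and O1. It reasoned that the new pi bonds in the two products should repay this only in part, so the step should be clearly uphill. The forecaster reasoned that the barrier should stand above that reaction energy, because C7-O1 and N9-C5 would have to stretch in one saddle point. It expected the bromophenyl group to nudge the barrier down a little.

Now we need a convention on the board: energies are given in electronic energy at ωB97M-V/def2-TZVP//B3LYP-D3(BJ)/def2-SVP in the gas phase, unless something else is named, and a barrier is counted from the reactant at its lowest located minimum.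

For the climb to the saddle point, the calculation gives a barrier of 59.3 kcal/mol in electronic energy above the reactant at its lowest located minimum at ωB97M-V/def2-TZVP//B3LYP-D3(BJ)/def2-SVP in the gas phase.

As to the height of that climb, the blind forecast of 42.0 kcal/mol for the barrier in electronic energy above the reactant at its lowest located minimum at ωB97M-V/def2-TZVP//B3LYP-D3(BJ)/def2-SVP in the gas phase was 17.3 kcal/mol too low.

Let us walk through the kinds of energy, one at a time. Our next entry is a barrier of 55.7 kcal/mol in electronic energy with zero-point energy above the reactant at its lowest located minimum at ωB97M-V/def2-TZVP//B3LYP-D3(BJ)/def2-SVP in the gas phase. Then we write a barrier of 56.7 kcal/mol in enthalpy above the reactant at its lowest located minimum at ωB97M-V/def2-TZVP//B3LYP-D3(BJ)/def2-SVP in the gas phase. The next line holds a barrier of 53.5 kcal/mol in free energy (harmonic, 1 atm) above the reactant at its lowest located minimum at ωB97M-V/def2-TZVP//B3LYP-D3(BJ)/def2-SVP in the gas phase, and the change of standard state brings us to a barrier of 53.5 kcal/mol in free energy (harmonic, 1 M) above the reactant at its lowest located minimum at ωB97M-V/def2-TZVP//B3LYP-D3(BJ)/def2-SVP in the gas phase.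

The treatment of low modes after Grimme places each vibration's entropy between that of a harmonic oscillator and that of a free rotor, the softer the vibration the closer to the rotor, while zero-point energy and enthalpy stay harmonic.

With that treatment we have a barrier of 54.3 kcal/mol in free energy (low modes after Grimme, 1 atm) above the reactant at its lowest located minimum at ωB97M-V/def2-TZVP//B3LYP-D3(BJ)/def2-SVP in the gas phase. Our last entry of this kind is a barrier of 54.3 kcal/mol in free energy (low modes after Grimme, 1 M) above the reactant at its lowest located minimum at ωB97M-V/def2-TZVP//B3LYP-D3(BJ)/def2-SVP in the gas phase.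

On the level of the geometries themselves, going from electronic energy to free energy (low modes after Grimme, 1 M) at B3LYP-D3(BJ)/def2-SVP in the gas phase lowers the barrier, counted from the reactant at its lowest located minimum, by 5.0 kcal/mol.

Now we keep the structures and change the method. On the geometries optimised at B3LYP-D3(BJ)/def2-SVP, the saddle point's and those of the minima on both sides, the barrier in electronic energy above the reactant at its lowest located minimum in the gas phase comes to 53.7 kcal/mol at B3LYP-D3(BJ)/def2-SVP, 54.8 kcal/mol at B3LYP/6-31G(d), 62.0 kcal/mol at M06-2X/6-31G(d), 58.8 kcal/mol at M06-2X/def2-TZVP and 59.3 kcal/mol at ωB97M-V/def2-TZVP.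

Set against the geometry's own level, going from B3LYP-D3(BJ)/def2-SVP to M06-2X/6-31G(d)//B3LYP-D3(BJ)/def2-SVP, in electronic energy in the gas phase, raises the barrier, counted from the reactant at its lowest located minimum, by 8.3 kcal/mol. The larger basis gives a second entry: going from B3LYP-D3(BJ)/def2-SVP to M06-2X/def2-TZVP//B3LYP-D3(BJ)/def2-SVP, in electronic energy in the gas phase, raises the barrier, counted from the reactant at its lowest located minimum, by 5.1 kcal/mol.

Where does the step lead? The path ends at a 43.2 kcal/mol reaction energy in electronic energy between the minima at the two ends of the path at ωB97M-V/def2-TZVP//B3LYP-D3(BJ)/def2-SVP in the gas phase. The geometry's own level gives a 37.4 kcal/mol reaction energy in electronic energy between the minima at the two ends of the path at B3LYP-D3(BJ)/def2-SVP in the gas phase. The two sides show a 48.2 kcal/mol reaction energy in electronic energy between the separate, relaxed molecules of the two sides at ωB97M-V/def2-TZVP//B3LYP-D3(BJ)/def2-SVP in the gas phase.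

The blind forecast of 20.0 kcal/mol for the reaction energy in electronic energy between the separate, relaxed molecules of the two sides at ωB97M-V/def2-TZVP//B3LYP-D3(BJ)/def2-SVP in the gas phase was 28.2 kcal/mol too low.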